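The bonds to look at are all in the drawing, `CO[C:5](=[CH2:7])[N-:6][N+:8]#[C:9]c1cccc(C#N)c1>>CO[C:5]1=[N:6][N:8]=[C:9](c2cccc(C#N)c2)[CH2:7]1`, and C9-C7 is the one that has to be made. Nothing has to break outright. C5-C7 drops to a single bond and N6-C5 rises to a double bond. C9-N8 is drawn triple on the left and double on the right.

I make molecules for a living, so I go through the atoms one by one. C7 is the methylene end of the vinyl unit, and C5 next to it carries the methoxy group. N6 bears the negative charge as drawn and N8 the positive one. C9 carries the benzene ring with its cyano group. Joining C7 to C9 closes a ring through C5, N6 and N8. The methoxy and cyano groups come through untouched, and the product carries no formal charges.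

The step drawn here, read from left to right, is a 1,5-electrocyclisation of an N-vinyl nitrile imine.

For anyone planning to make this ring, the questions are plain. How high is the barrier? Counted from where? And how far does the number move when the same structures are given other levels of theory?

Unless something else is named, barriers are counted from the reactant at its lowest located minimum and given in electronic energy, in the gas phase, at ωB97M-V/def2-TZVP//B3LYP-D3(BJ)/def2-SVP. For the climb to the saddle point, the calculation finds a barrier that comes to 12.3 kcal/mol above the reactant at its lowest located minimum, in electronic energy at ωB97M-V/def2-TZVP//B3LYP-D3(BJ)/def2-SVP in the gas phase.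

The path traced from the saddle point back toward the reactant ends in a minimum of its own, and that gives a second starting point. Counted from there, the climb is a barrier that comes to 10.3 kcal/mol above the minimum at the reactant end of the path, in electronic energy at ωB97M-V/def2-TZVP//B3LYP-D3(BJ)/def2-SVP in the gas phase.

Now for the same structures with their energies worked out again. Set side by side, one set of structures, the saddle point and the minima on both sides as optimised at B3LYP-D3(BJ)/def2-SVP, gives a barrier in electronic energy above the reactant at its lowest located minimum in the gas phase of 15.4 kcal/mol at B3LYP-D3(BJ)/def2-SVP, 13.0 kcal/mol at B3LYP-D3(BJ)/6-31G(d), 15.7 kcal/mol at M06-2X/6-31G(d), 14.5 kcal/mol at ωB97X-D/def2-TZVP and 12.3 kcal/mol at ωB97M-V/def2-TZVP.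

Each alternative can also be held against the level that produced the geometries. Start with the change of basis set alone: going from B3LYP-D3(BJ)/def2-SVP to B3LYP-D3(BJ)/6-31G(d)//B3LYP-D3(BJ)/def2-SVP, in electronic energy in the gas phase, lowers the barrier, counted from the reactant at its lowest located minimum, by 2.4 kcal/mol. With a change of functional as well, going from B3LYP-D3(BJ)/def2-SVP to M06-2X/6-31G(d)//B3LYP-D3(BJ)/def2-SVP, in electronic energy in the gas phase, moves the barrier, counted from the reactant at its lowest located minimum, by 0.3 kcal/mol: the two values count as about the same. For the remaining comparison, going from B3LYP-D3(BJ)/def2-SVP to ωB97X-D/def2-TZVP//B3LYP-D3(BJ)/def2-SVP, in electronic energy in the gas phase, moves the barrier, counted from the reactant at its lowest located minimum, by 0.9 kcal/mol: the two values count as about the same.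

Where does the step lead? It leads to the closed ring of the product.

The step shows a -47.5 kcal/mol reaction energy between the minima at the two ends of the path, in electronic energy at B3LYP-D3(BJ)/def2-SVP in the gas phase.

The step has a -59.0 kcal/mol reaction energy between the minima at the two ends of the path, in electronic energy at ωB97M-V/def2-TZVP//B3LYP-D3(BJ)/def2-SVP in the gas phase.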